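Which bonds have to be made and broken in `N[CH:1]=[CH2:6].C[C:8](O)([OH:9])[C:5](N)=O>>C[C:8](O)=[O:9].N[C:5](=O)[CH:1](N)[CH3:6]`? C6-H9 and C1-C5 form, while H9-O9 and C5-C8 break.

By its class are meant the steps of two public data sets, computed anew, that share its pattern of bonds formed, broken and changed in order between the same elements.

What are the two molecules that meet here? The alkene is aminoethene. Its double bond joins C1 and C6; C1 carries an amino group and one hydrogen, and C6 is a methylene end with two hydrogens. The partner is a geminal diol. Its C8 carries a methyl group, two hydroxyl groups and C5, and one of those hydroxyl groups is O9 with its hydrogen H9. C5 is the carbon of a primary amide, with an amino group and a carbonyl oxygen.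

What happens to each reacting atom? H9 passes from O9 to C6. C5 passes from C8 to C1, and it keeps its amino group and its carbonyl oxygen. C1-C6 drops to a single bond, and C8-O9 rises to a double bond. The methyl group and the second hydroxyl group on C8 take no part in these bond changes, and neither does the amino group on C1.

What shape do the reacting atoms take at the saddle point? There they form a ring of six atoms, in the sequence C1, C5, C8, O9, H9, C6.

What comes out? One product is acetic acid, in which O9 is the carbonyl oxygen on C8. The other is the amide of alanine: C1 now bears the amide carbon C5, and C6 is a methyl carbon with the former H9 as its third hydrogen.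

Geometries from B3LYP-D3(BJ)/def2-SVP; on them electronic energies in the gas phase, barriers from the separated molecules.

This step's barrier reads 46.6 kcal/mol at M06-2X/def2-TZVP and 45.9 kcal/mol at ωB97M-V/def2-TZVP, a move by -0.7 kcal/mol. The class's own record, 68 steps computed alike: a median move of -0.3 kcal/mol, eight of ten from -1.1 kcal/mol to +1.4 kcal/mol: this step lies inside that span. A small median move, -0.3 kcal/mol: what counts on a next step of this class computed alike is the allowance, 1.7 kcal/mol around the barrier at M06-2X/def2-TZVP with the median added: it held in eight of ten or more of these steps. For this step the sum is 46.3 kcal/mol and the barrier at ωB97M-V/def2-TZVP 45.9 kcal/mol: 0.4 kcal/mol apart, within the allowance; taken as it is, the barrier at M06-2X/def2-TZVP misses that at ωB97M-V/def2-TZVP by 0.7 kcal/mol; this step is itself among the 68 steps counted.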